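Groups at the reacting atoms, as drawn: in `C[c:3]1[n:5][n:9][cH:1][n:6][n:2]1`, C3 carries a methyl group and C1 a hydrogen; in `C[C:11]#[C:10]C=O`, C11 carries a methyl group and C10 an aldehyde group. The right side is `C[C@:3]12[N:5]=[N:9][C@H:1]([N:6]=[N:2]1)[C:11](C)=[C:10]2C=O`.

The step drawn here, read from left to right, is a Diels-Alder reaction of an azine with an alkyne.

The azine here is a tetrazine, a six-membered ring of two carbons and four nitrogens. Going round it gives C3, N5, N9, C1, N6, N2, so the two carbons stand opposite each other, each between two nitrogens. The other molecule is an alkyne with an aldehyde, and C10-C11 is its triple bond. On the product side, C3-C10 forms and C1-C11 forms, each joining a ring carbon to an alkyne carbon. No bond between two atoms is gone; the old bonds differ only in drawn order. C10-C11 is now a double bond. N2-N6 and N5-N9 are drawn as double bonds, while C3-N2, C3-N5, N6-C1 and N9-C1 are drawn as single bonds. The product is bicyclic: C3 and C1 are linked by three bridges of two atoms each, namely N5-N9, N2-N6 and C10-C11.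

Each reaction energy is taken between the separate, relaxed molecules of the two sides; the energies are electronic, in the gas phase; both levels are run on one set of geometries, from B3LYP-D3(BJ)/def2-SVP. From M06-2X/def2-TZVP to ωB97M-V/def2-TZVP this step's reaction energy goes from -37.3 kcal/mol to -40.3 kcal/mol; the shift is -3.0 kcal/mol. Over 182 counted steps of this class, shifts run from -4.0 kcal/mol to -2.2 kcal/mol in eight cases of ten, with a median of -3.1 kcal/mol; this step, one of those counted, lies inside that span. For a further step in this class, the reaction energy at ωB97M-V/def2-TZVP is estimated as the one at M06-2X/def2-TZVP less 3.1 kcal/mol, usually to within 0.9 kcal/mol, as far as that span reaches from the median; what the margin covers is the shift's spread among the counted steps, not the error of either level. For this step the rule yields -37.3 kcal/mol less 3.1 kcal/mol, that is -40.4 kcal/mol; at ωB97M-V/def2-TZVP the calculation gives -40.3 kcal/mol, 0.1 kcal/mol away, inside the margin; if the 3.1 kcal/mol is left out, the gap comes to 3.0 kcal/mol.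

How often such an estimate holds was counted on some computed cases of the class; for further cases it may hold less often.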